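`COC(=O)[C:9]#[N+:7][N-:8]C.N#C[C:1]#[CH:5]`

On seeing the structures, the forecaster thought of a cycloaddition in which both new bonds close in the same event. What is drawn can be read off directly. One molecule is a chain of three reacting atoms: C9, which carries the methyl ester group, then N7, then N8, which carries a methyl group. The other molecule is an alkyne in which C1 carries the cyano group and C5 carries only a hydrogen. In the product C9-C5 forms and N8-C1 forms, and the five labelled atoms make up the ring of a pyrazole. For what comes next, partner A is `C[N-:8][N+:7]#[C:9]C(=O)OC`, which bears N7, N8 and C9, and partner B is `[CH:5]#[C:1]C#N`, which bears C1 and C5.

The forecaster reasoned that the ester group and the cyano group both withdraw electrons, so that the frontier orbitals of the two molecules would be only moderately matched. It reasoned that this should push the barrier upward. The forecaster also argued that three-atom components of this kind should be reactive, and that an alkyne with a cyano group should offer a low-lying empty orbital. The barrier was therefore expected to stay within easy reach when counted from the complex of the two molecules.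

On the geometry, the forecaster assumed that the carbon end of the three-atom chain would carry the larger orbital coefficient. It reasoned that this carbon would pair with the unsubstituted alkyne carbon, so that this contact should be the shorter of the two at the saddle point. The contact between the nitrogen and the carbon with the cyano group was expected to be clearly longer. The forecaster concluded that the formation of the pyrazole ring should release much energy, so that the saddle point should come before the midpoint of the path.

The calculation can now be taken item by item, geometry to begin with. At the optimised saddle point the reacting atoms form a ring of five atoms, and the carbon-carbon contact shows a C9-C5 distance of 2.28 Å at the transition state. On this length, the forecast of 2.25 Å for C9-C5 came out 0.03 Å too short, which counts as a hit. For scale, the same pair of atoms ends at a C9-C5 distance of 1.41 Å at the product end of the path. The second contact, from nitrogen to carbon, appears with an N8-C1 distance of 2.59 Å at the transition state. The forecast of 2.55 Å for N8-C1 came out 0.04 Å too short, which counts as a hit. In the ring as it is finally made, the calculation finds an N8-C1 distance of 1.38 Å at the product end of the path.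

Distances alone do not say how much bonding has developed, and for that a definition is needed: by bond order is meant the Wiberg bond order in the IAO basis, by charge the IAO charge, at B3LYP-D3(BJ)/def2-SVP. By this count, C9-C5 stands at 17% of its change in bond order at the transition state, and N8-C1 stands at 9% of its change in bond order. As a single figure for the pair, the two forming bonds have made 13% of their change in bond order on average. The alkyne bond of partner B is still recognisable, with a C5-C1 bond order of 2.53. Regarding the place of the saddle point on the path, the blind forecast that the transition state would be early holds: the saddle point is early.

The frontier orbitals are also available from the computed structures. In the orbital energies of the two molecules, the gap from the HOMO of partner A to the LUMO of partner B at B3LYP-D3(BJ)/def2-SVP, 4.8 eV, is smaller than the gap from the HOMO of partner B to the LUMO of partner A at B3LYP-D3(BJ)/def2-SVP, 7.4 eV. The flow of charge can be stated as well: partner A has given up 0.11 e of charge at the transition state.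

The energies come next, and their convention has to be fixed beforehand: unless something else is named, an energy here is an electronic energy at ωB97M-V/def2-TZVP on geometries from B3LYP-D3(BJ)/def2-SVP in the gas phase, and a barrier is counted from the complex of the two partners. The whole step from one end of the path to the other comes with a -113.4 kcal/mol reaction energy in electronic energy between the minima at the two ends of the path at ωB97M-V/def2-TZVP//B3LYP-D3(BJ)/def2-SVP in the gas phase. A decomposition of the saddle point into the two deformed molecules is available at the level of the geometry, and there the 8.7 kcal/mol of electronic energy to distort partner A, the 3.0 kcal/mol of electronic energy to distort partner B and the electronic interaction energy of -12.8 kcal/mol between them add up to the barrier of -1.1 kcal/mol in electronic energy above the separated molecules at B3LYP-D3(BJ)/def2-SVP in the gas phase. That figure has its own starting point and level, as the wording states. The quantity in question is the climb from the complex, which comes out as a 7.9 kcal/mol barrier in electronic energy above the complex of the two partners at ωB97M-V/def2-TZVP//B3LYP-D3(BJ)/def2-SVP in the gas phase. Against this value, the blind forecast of 13.0 kcal/mol for the barrier in electronic energy above the complex of the two partners at ωB97M-V/def2-TZVP//B3LYP-D3(BJ)/def2-SVP in the gas phase came out 5.1 kcal/mol too high.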